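`COC[N:5]=[N+:4]=[N-:7].CCOC[C:3]#[CH:8]>>CCOC[c:3]1[n:5](COC)[n:4][n:7][cH:8]1`

`C=C[N:5]=[N+:4]=[N-:7].CCOC[C:3]#[CH:8]>>C=C[n:5]1[n:4][n:7][cH:8][c:3]1COCC`

One class holds both reactions shown: taken from left to right as drawn, either one is a 1,3-dipolar cycloaddition of an azide to an alkyne.

The methoxymethyl member and the vinyl member differ in one group, the one on N5: a methoxymethyl group in the methoxymethyl member, a vinyl group in the vinyl member. On the left-hand side of each reaction stand two separate molecules, an azide with the nitrogen chain N5, N4, N7 and an alkyne with a triple bond between C3 and C8. On the right-hand side stands one molecule, a triazole, whose ring of five atoms runs C3, N5, N4, N7, C8. That side has two bonds that the left-hand side lacks: N5-C3 and N7-C8. Gone are the triple bond between C3 and C8, the two cumulated double bonds of the nitrogen chain and the formal charges on N4 and N7. The changed group sits directly on N5, an atom whose bonds change, on both sides: in the azide on the end nitrogen of the chain, in the triazole on the ring nitrogen bonded to C3. Its attached atom is a carbon: in the methoxymethyl group a methylene carbon bearing the methoxy oxygen, in the vinyl group one end of a carbon-carbon double bond.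

Structures are not part of the comparison: reactants and products are the gas-phase ones in both media; neither the kind of energy nor the level changes: each number is an electronic reaction energy at B3LYP-D3(BJ)/def2-SVP; right-hand side less left-hand side, taken between the separate, relaxed molecules of the two sides: that is either member's reaction energy; lower means more negative or less positive, and a lower member is named only where the two differ by more than 1.0 kcal/mol.

The methoxymethyl member's reaction energy in the gas phase amounts to -78.9 kcal/mol, the vinyl member's to -74.7 kcal/mol, so that the methoxymethyl member lies 4.2 kcal/mol lower.

The reaction energies in a conductor-like polarizable continuum model of acetonitrile are -79.4 kcal/mol (the methoxymethyl member) and -76.1 kcal/mol (the vinyl member): the methoxymethyl member is lower in reaction energy by 3.3 kcal/mol.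

The difference, the vinyl member's reaction energy less the methoxymethyl member's, is itself a reaction energy: that of a formal exchange, the vinyl member's reaction run forwards and the methoxymethyl member's run backwards.

Putting the conductor-like model of acetonitrile in place of the gas phase shifts the methoxymethyl member's reaction energy by -0.5 kcal/mol and the vinyl member's by -1.4 kcal/mol; the difference between the two changes by 0.9 kcal/mol, from +4.2 kcal/mol to +3.3 kcal/mol.

The count for this class covers 420 pairs built from 327 reactions: the median sizes are 1.2 kcal/mol for the shift of a reaction energy and 0.4 kcal/mol for the change of a difference; in eight pairs out of ten the change stays at 1.0 kcal/mol or less; a lower member is named in the gas phase in 264 pairs; in the conductor-like model of acetonitrile that member stays lower in 215, gives way in 1, and the call is too close in 48; this pair is part of that count.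

For a pair of the class that was not counted, the difference in the gas phase is kept as the estimate in the conductor-like model of acetonitrile, with 1.0 kcal/mol either way covering eight cases out of ten; the lower member stays the lower in 215 of 264 pairs that can be ranked; one reaction energy alone shifts by 1.2 kcal/mol in the median, at least double the 0.4 kcal/mol of a difference; whether the continuum model is right in itself, these counts do not say.

In this pair the difference changes by 0.9 kcal/mol, within the rule's 1.0 kcal/mol; the ranking is the same both times: the methoxymethyl member lies lower in the gas phase and in the conductor-like model of acetonitrile.

How often such an estimate holds was counted on some computed cases of the class; for further cases it may hold less often.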